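Two bonds have to break in `C=CC(=O)[C@@H]1C[C@@H:8]2[CH:2]=[N:7][C@H:5]1[N:4]=[N:6]2>>C=CC(=O)[C@@H]1C[CH:8]=[CH:2][N:7]=[CH:5]1.[N:6]#[N:4]`: C8-N6 and N4-C5. No pair of atoms that starts unbonded ends up bonded. C8-C2 rises to a double bond, C5-N7 rises to a double bond, N7-C2 drops to a single bond and N6-N4 rises to a triple bond.

In the reactant, C8 and C5 are the two bridgeheads, linked by three bridges of two atoms each: C2 and N7, N6 and N4, and a pair of carbons, one of which carries the acryloyl group. With N6 and N4 gone as a molecule of their own, a six-membered ring remains, with N7 as its only nitrogen.

As drawn, from left to right, this step is a retro-Diels-Alder loss of dinitrogen from the bicyclic adduct of an azine and an alkene.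

What does it cost to reach the saddle point of this step? The saddle point and the minima on both sides were optimised at B3LYP-D3(BJ)/def2-SVP in gas phase, and each of the other levels is a single point on those structures. Throughout, energies are given in electronic energy at B3LYP-D3(BJ)/def2-SVP in the gas phase, unless something else is named, and a barrier is counted from the reactant at its lowest located minimum. On the way from the reactant to the saddle point, the calculation arrives at a barrier in electronic energy above the reactant at its lowest located minimum at B3LYP-D3(BJ)/def2-SVP in the gas phase that comes to 7.7 kcal/mol.

What do the single points give for this same saddle point? Four of them stand in line. The opening single point yields a barrier in electronic energy above the reactant at its lowest located minimum at B3LYP/6-31G(d)//B3LYP-D3(BJ)/def2-SVP in the gas phase that comes to 7.2 kcal/mol. For the second, the calculation has a barrier in electronic energy above the reactant at its lowest located minimum at M06-2X/6-31G(d)//B3LYP-D3(BJ)/def2-SVP in the gas phase that comes to 10.8 kcal/mol. The third shows a barrier in electronic energy above the reactant at its lowest located minimum at ωB97X-D/def2-SVP//B3LYP-D3(BJ)/def2-SVP in the gas phase that comes to 12.7 kcal/mol. The fourth carries a barrier in electronic energy above the reactant at its lowest located minimum at ωB97X-D/def2-TZVP//B3LYP-D3(BJ)/def2-SVP in the gas phase that comes to 11.5 kcal/mol.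

What separates the two sides of the step once the nitrogen molecule has left? The structures of the optimisation come with a reaction energy of -29.1 kcal/mol in electronic energy between the separate, relaxed molecules of the two sides at B3LYP-D3(BJ)/def2-SVP in the gas phase. The opening single point yields a reaction energy of -31.8 kcal/mol in electronic energy between the separate, relaxed molecules of the two sides at B3LYP/6-31G(d)//B3LYP-D3(BJ)/def2-SVP in the gas phase. The second has a reaction energy of -27.7 kcal/mol in electronic energy between the separate, relaxed molecules of the two sides at M06-2X/6-31G(d)//B3LYP-D3(BJ)/def2-SVP in the gas phase. The third shows a reaction energy of -27.2 kcal/mol in electronic energy between the separate, relaxed molecules of the two sides at ωB97X-D/def2-SVP//B3LYP-D3(BJ)/def2-SVP in the gas phase. The fourth carries a reaction energy of -32.4 kcal/mol in electronic energy between the separate, relaxed molecules of the two sides at ωB97X-D/def2-TZVP//B3LYP-D3(BJ)/def2-SVP in the gas phase.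

How far does each single point stand from the barrier of the optimisation itself? The four shifts come in the same order as the barriers.

To begin, set against B3LYP-D3(BJ)/def2-SVP, B3LYP/6-31G(d)//B3LYP-D3(BJ)/def2-SVP moves the barrier, counted from the reactant at its lowest located minimum, by 0.5 kcal/mol, which counts as about the same, both in electronic energy in the gas phase. Next, set against B3LYP-D3(BJ)/def2-SVP, M06-2X/6-31G(d)//B3LYP-D3(BJ)/def2-SVP raises the barrier, counted from the reactant at its lowest located minimum, by 3.1 kcal/mol, both in electronic energy in the gas phase. Then set against B3LYP-D3(BJ)/def2-SVP, ωB97X-D/def2-SVP//B3LYP-D3(BJ)/def2-SVP raises the barrier, counted from the reactant at its lowest located minimum, by 5.0 kcal/mol, both in electronic energy in the gas phase. Last, set against B3LYP-D3(BJ)/def2-SVP, ωB97X-D/def2-TZVP//B3LYP-D3(BJ)/def2-SVP raises the barrier, counted from the reactant at its lowest located minimum, by 3.8 kcal/mol, both in electronic energy in the gas phase.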